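Question: in the step `O=[N+]([O-])c1ccc([C:1]#[N+:6][CH2-:2])cc1.FC(F)(F)[C:5]#[N:3]>>O=[N+]([O-])c1ccc([C:1]2=[N:6][CH2:2][N:3]=[C:5]2C(F)(F)F)cc1`, which atoms become bonded, and what stands on them?

C1 carries a phenyl ring with a nitro group in the para position, and its neighbour N6 bears a formal positive charge. C2, on the other side of N6, is a methylene end with a formal negative charge. In the second molecule, C5 carries a trifluoromethyl group, and N3 is the bare nitrogen end.

The step drawn here, read from left to right, is a 1,3-dipolar cycloaddition of a nitrile ylide to a nitrile.

The nitrile ylide is a chain of three heavy atoms, with C1 triple-bonded to N6 and N6 singly bonded to C2. The nitrile, trifluoroacetonitrile, brings the C5-N3 triple bond. The product is one molecule that holds both reactants in a five-membered ring, and the ring runs C1, N6, C2, N3, C5 and back to C1. Two bonds form and none breaks. C1-C5 forms between the carbon bearing the nitrophenyl ring and the carbon bearing the trifluoromethyl group. C2-N3 forms between the methylene carbon and the nitrile nitrogen. The C5-N3 bond is drawn triple in the reactant and double in the product, and the ylide's triple bond is likewise drawn double in the product. N6 and C2 are formally neutral in the product.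

The geometries come from B3LYP-D3(BJ)/def2-SVP and stay the same at both levels; the comparison is of electronic energies in the gas phase; a reaction energy is the difference between the separate, relaxed molecules of the two sides. This step's reaction energy is -69.5 kcal/mol at M06-2X/def2-TZVP and -73.6 kcal/mol at ωB97M-V/def2-TZVP, a shift of -4.1 kcal/mol. For this class (39 counted steps), shifts run from -4.1 kcal/mol to -3.3 kcal/mol in eight cases of ten, with a median of -3.8 kcal/mol; this step, one of those counted, lies at the lower end of that span. On a further step of the class, take 3.8 kcal/mol off the value at M06-2X/def2-TZVP, and the result estimates its reaction energy at ωB97M-V/def2-TZVP, with a margin of 0.5 kcal/mol (how far the span above reaches from its median); such a margin covers the move from one level to the other and says nothing of the error left at the second. Applied to this step, the rule turns -69.5 kcal/mol into -73.3 kcal/mol (less 3.8 kcal/mol); the value computed at ωB97M-V/def2-TZVP is -73.6 kcal/mol; the difference, 0.3 kcal/mol, is inside the margin.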